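`[H]/N=[C:6]1/CO[C@H:8](C)[O:4]1`

The bonds at issue, C6-H8, C8-H8, C6-O4 and C8-O4, belong to the reaction `[H]/N=[C:6]1/CO[C@H:8](C)[O:4]1>>[H]/N=[CH:6]/CO[C:8](C)=[O:4]`. The bonds that change in this step: a carbon-hydrogen bond forms, a carbon-hydrogen bond breaks, a carbon-oxygen bond breaks and a carbon-oxygen single bond becomes a double bond; the members of its class, steps that start from one molecule, drawn from two public data sets and recomputed here, share this pattern. Membership goes by the changing bonds and by which of them share an atom, not by what else the molecule bears; the largest member has 9 non-hydrogen atoms. The reactant is a five-membered ring built from C6, O4, C8, a second oxygen atom and a methylene carbon, and the product is an isomer of it. C8 stands between the two oxygen atoms and bears a methyl group and H8, its only hydrogen; the drawing gives this carbon a defined configuration. C6 stands between O4 and the methylene carbon, bears no hydrogen, and carries outside the ring a double bond to a nitrogen atom with one hydrogen. O4 is the bridge between C6 and C8. The hydrogen H8 has to pass from C8 to C6: C8-H8 breaks and C6-H8 forms. In the same step C6-O4 breaks, which opens the ring, and C8-O4 rises to a double bond. At the saddle point the reacting atoms C6, H8, C8 and O4 form a ring of four atoms. The product is an open chain with an ester group, whose carbonyl carbon C8 bears the methyl group and O4 as its carbonyl oxygen, and an imine carbon C6 that now bears H8. One level throughout, B3LYP-D3(BJ)/def2-SVP, geometries and harmonic frequencies included; 298.15 K, an ideal gas at 1 atm; in this class one molecule passes through the saddle point; each barrier is taken from the minimum at the reactant end of the path. To the electronic barrier are added the changes in zero-point energy and thermal enthalpy and the entropy term, which is minus the temperature times the change in entropy. This step's barrier goes from 80.5 kcal/mol in electronic energy to 74.4 kcal/mol in free energy: by -6.1 kcal/mol. One molecule keeps its translation and nearly all its rotation: the entropy term alone comes to -0.7 kcal/mol. The class is counted over 63 steps: their median correction is -4.1 kcal/mol, and four in five of them fall between -5.7 kcal/mol and -2.8 kcal/mol; the step told here lies under that range. A margin of 1.6 kcal/mol around the electronic barrier less 4.1 kcal/mol took in at least four in five of these steps: keep it for a further step. On this step the rule predicts 76.4 kcal/mol, the calculation finds 74.4 kcal/mol, 2.0 kcal/mol away, outside the margin.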